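`N/[C:8](=N/[CH:6]=[CH2:5])[NH:2]N`

The forecaster thought first of what the reactant would give up. The forecaster pictured a conjugated skeleton in which the amino and hydrazinyl groups both donate into the carbon-nitrogen double bond. The forecaster reasoned that the product would keep little of this, since the hydrazinyl group would then sit on a saturated carbon and the vinyl conjugation would be gone. The forecaster concluded that the transition state should be late. On the barrier, the forecaster argued that three bonds reorganising in one motion should cost more than a simple sigmatropic shift. The forecaster thought that N2 would have to be stretched away from C8 before C5 could bind it, and that C8 would have to bend toward C6. Both N2-C8 and C8-C6 were therefore expected to be long at the transition state.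

The structures themselves can be read directly. The reactant is `N/[C:8](=N/[CH:6]=[CH2:5])[NH:2]N` and the product is `N[C:8]1=N[CH:6]1[CH2:5][NH:2]N`. In the reactant N2 is bonded to C8, and C8 is joined through the imine nitrogen to C6, which carries a double bond to C5. In the product C8, C6 and that nitrogen make up a three-membered ring, and N2 sits on C5. Between the two drawings C8-C6 forms, N2-C5 forms, N2-C8 breaks, and C6-C5 drops to a single bond. The four reacting atoms C8, C6, C5 and N2 form a ring of four atoms at the transition state.

For the geometry of the saddle point the calculation gives C8-C6 at 1.66 Å and N2-C5 at 1.97 Å and N2-C8 at 1.68 Å at the transition state. On the two contacts of the migrating nitrogen: N2-C8 at the transition state, 1.68 Å, is shorter than N2-C5, 1.97 Å. A word on definitions is needed here: bond orders are Wiberg bond orders in the IAO basis and charges are IAO charges, at B3LYP-D3(BJ)/def2-SVP on the data set's geometries. The calculation then gives a C8-C6 bond order of 0.57 at the transition state, an N2-C5 bond order of 0.50 and an N2-C8 bond order of 0.68. The former vinyl bond shows a C6-C5 bond order of 1.27. On how far each bond has changed: C8-C6 stands at 59% of its change in bond order, N2-C5 stands at 49% of its change in bond order, and N2-C8 stands at 38% of its change in bond order. For the three as a group, on average the three forming and breaking bonds stand at 49% of their change in bond order, and the calculation gives a synchronicity of 0.89 at the transition state.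

The question of height comes next, and its convention is this: what follows is electronic energy at B3LYP-D3/TZVP in the gas phase wherever nothing else is named, with each barrier counted from the reactant as the data set optimised it on its own. The RGD1 data set reports no path followed from this saddle point at a DFT level; it assigned the saddle point to this reaction with a trained classifier; the energies, at B3LYP-D3/TZVP, are the set's own, and the bond orders and charges are ours, at B3LYP-D3(BJ)/def2-SVP on the set's geometries. The calculation gives a barrier of 98.4 kcal/mol in electronic energy at B3LYP-D3/TZVP in the gas phase (above the reactant as the data set optimised it on its own). Between the two sides it gives a 31.7 kcal/mol reaction energy in electronic energy at B3LYP-D3/TZVP in the gas phase (between the molecules of the two sides, each as the data set optimised it on its own). For the back reaction it gives a reverse barrier in electronic energy at B3LYP-D3/TZVP in the gas phase (above the product as the data set optimised it on its own) that comes to 66.7 kcal/mol.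

The verdicts can now be taken item by item. On the barrier: the blind forecast of 62.0 kcal/mol for the barrier in electronic energy at B3LYP-D3/TZVP in the gas phase (above the reactant as the data set optimised it on its own) came out 36.4 kcal/mol too low. On the ring-closing bond: the blind forecast of 1.95 Å for C8-C6 at the transition state came out 0.29 Å too long. On the breaking bond: the forecast of 2.00 Å for N2-C8 came out 0.32 Å too long. On the position of the saddle point: the blind forecast that the transition state would be late does not hold: the saddle point is central.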